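`[CH:7]#[N+:6][NH-:3].C[C:2](C)=[CH:1]C1CCCC1`

The ring to watch has five atoms, C7, N6 and N3 on one side and C1 and C2 on the other, in this step: `[CH:7]#[N+:6][NH-:3].C[C:2](C)=[CH:1]C1CCCC1>>C[C:2]1(C)[NH:3][N:6]=[CH:7][C@@H:1]1C1CCCC1`. On the left, C7 carries one hydrogen and a triple bond to N6; N6 bears the plus charge and N3, with its own hydrogen, the minus charge. In the alkene, C2 carries two methyl groups, and C1 carries a hydrogen and a cyclopentyl group. The step drawn here, read from left to right, is a 1,3-dipolar cycloaddition of a nitrile imine to an alkene.

Two bonds form, C7-C1 and N3-C2. The partner on the left brings three ring atoms, the alkene two. The new ring runs C2, N3, N6, C7, C1 and back to C2. C1-C2 drops to a single bond, and C7-N6, triple on the left, is drawn double on the right. The product is drawn with no formal charges on N6 or N3. N3 and C7 each keep their hydrogen, the two methyl groups stay on C2, and the cyclopentyl group stays on C1, which is drawn as a stereocentre.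

What I want from the calculation is how the two new bonds look along the path, how high the pass is, and what the step pays back. For the energies, unless the sentence names something else, read every energy as electronic energy at B3LYP-D3(BJ)/def2-SVP in the gas phase and every barrier as measured from the complex of the two partners. For the bonds, bond orders are Wiberg bond orders in the IAO basis and charges are IAO charges.

Look at the two gaps that have to close, C7-C1 and N3-C2: at 24% of the stretch of the path in which the bonds change, the electronic energy at B3LYP-D3(BJ)/def2-SVP in the gas phase is 12.1 kcal/mol above the complex of the two partners, with C7-C1 at 2.39 Å (bond order 0.20), N3-C2 at 2.50 Å (0.15).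

Where does the transition state lie? The transition state comes at 31% of the stretch of the path in which the bonds change.

Is the step early or late? Early or late is judged here by the bond orders: on average the two forming bonds have come 24% of their way at the transition state (early under 40%, late over 60%), which makes it early; the place on the way, in per cent of the stretch, is a second measure.

How high is the pass? The calculation gives a 12.4 kcal/mol barrier at B3LYP-D3(BJ)/def2-SVP in the gas phase, in electronic energy, above the complex of the two partners. Beside it stands a 14.4 kcal/mol barrier at ωB97M-V/def2-TZVP//B3LYP-D3(BJ)/def2-SVP in the gas phase, in electronic energy, above the complex of the two partners. Along the path the bonds change in one stage.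

On the other side of the pass, look again at the two new bonds, C7-C1 and N3-C2: at 75% of the stretch of the path in which the bonds change, the electronic energy at B3LYP-D3(BJ)/def2-SVP in the gas phase is 17.5 kcal/mol below the complex of the two partners, with C7-C1 at 1.76 Å (bond order 0.86), N3-C2 at 2.00 Å (0.69).

The path goes on beyond the point at 75% of that stretch: the energy there is still 37.9 kcal/mol above the minimum at the product end of the path. For the whole step the calculation has a -55.4 kcal/mol reaction energy at B3LYP-D3(BJ)/def2-SVP in the gas phase, in electronic energy, between the minima at the two ends of the path.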